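`C1CC([C@H:1]2[c:10]3[cH:5][cH:2][cH:4][cH:11][c:3]3[CH2:8]2)C1>>C1CC(/[CH:1]=[c:10]2\[cH:5][cH:2][cH:4][cH:11][c:3]2=[CH2:8])C1`

`c1cc[c:3]2[c:10](c1)[C@H:1](c1ncco1)[CH2:8]2>>c1cc[c:3](=[CH2:8])/[c:10](=[CH:1]/c2ncco2)c1`

As drawn, from left to right, either reaction is an electrocyclic ring opening of a cyclobutene.

The single change between the two structures is the group on C1: a cyclobutyl group in the cyclobutyl member, an oxazol-2-yl group in the oxazol-2-yl member. The cyclobutyl group is a saturated ring of four carbons; the oxazol-2-yl group is a five-membered ring holding one oxygen and one nitrogen. Its carbon between those two heteroatoms is the point of attachment. Everything else is shared. Each reactant is a benzocyclobutene, a four-membered carbocycle fused to a benzene ring. C1, C8, C3 and C10 are the atoms of that small ring, and C10-C3 is the fused bond. C1 is a stereocentre carrying one hydrogen, and C8 is a methylene carbon. In both reactions C8-C1 breaks, and no new bond forms between atoms that were apart. C10-C1 rises to a double bond, C8-C3 rises to a double bond, and C10-C3 drops to a single bond. The changed group stands directly on C1, an atom of the breaking bond. Each product is an ortho-quinodimethane, a six-membered carbocycle with two exocyclic double bonds. These are C10-C1 and C8-C3, with C8 as a methylene end and C1 as the carbon that bears the group.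

Every barrier below is an electronic energy in the gas phase; the energies at both levels rest on the geometries optimised at B3LYP-D3(BJ)/def2-SVP; gaps of 1.0 kcal/mol or less are left uncalled; the zero of both barriers is the reactant at its lowest located minimum. At B3LYP/def2-SVP, the cyclobutyl member has a barrier of 39.3 kcal/mol and the oxazol-2-yl member one of 33.7 kcal/mol; between the two lies a gap of 5.6 kcal/mol, the oxazol-2-yl member being the lower. The cyclobutyl member's barrier stands at 39.8 kcal/mol and the oxazol-2-yl member's at 32.7 kcal/mol at B3LYP-D3(BJ)/def2-SVP: the oxazol-2-yl member has the lower one, by 7.1 kcal/mol. The change from B3LYP/def2-SVP to B3LYP-D3(BJ)/def2-SVP moves the cyclobutyl member's barrier by +0.5 kcal/mol and the oxazol-2-yl member's by -1.0 kcal/mol; taken as the oxazol-2-yl member's barrier less the cyclobutyl member's, the gap is -5.6 kcal/mol at B3LYP/def2-SVP and -7.1 kcal/mol at B3LYP-D3(BJ)/def2-SVP, a move of 1.5 kcal/mol. With 177 pairs of 120 reactions of this class counted, 0.7 kcal/mol is the median size of a barrier's move and 0.1 kcal/mol that of a gap's; eight of ten gaps move by 0.8 kcal/mol or less; the order that is called at B3LYP/def2-SVP, in 113 pairs, stands at B3LYP-D3(BJ)/def2-SVP in 107, is turned round in none and is too close to call in 6; this pair is among those counted. Turning to a further pair of the class, the gap at B3LYP-D3(BJ)/def2-SVP is usually found within 0.8 kcal/mol of the gap at B3LYP/def2-SVP; against a gap's 0.1 kcal/mol, a barrier's own median move is 0.7 kcal/mol: twice as much or more; the 0.8 kcal/mol comes from the spread of the gaps' moves and holds nothing of the error of either level. Worked on this pair: a move of 1.5 kcal/mol, beyond the 0.8 kcal/mol that eight of ten keep; the pair's order holds: the oxazol-2-yl member has the lower barrier at B3LYP/def2-SVP and at B3LYP-D3(BJ)/def2-SVP.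

How often such an estimate holds was counted on some computed cases of the class; for further cases it may hold less often.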